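`N#CC[C:3](CC#N)=[S+:1][O-:9].FC(F)(F)[C:2]#[CH:4]>>N#CC[C:3]1(CC#N)[S:1][O:9][C:2](C(F)(F)F)=[CH:4]1`

`[CH2:3]=[S+:1][O-:9].FC(F)(F)[C:2]#[CH:4]>>FC(F)(F)[C:2]1=[CH:4][CH2:3][S:1][O:9]1`

Each of the two reactions drawn here, read from left to right, is a 1,3-dipolar cycloaddition of a sulfine (a thiocarbonyl oxide) to an alkyne.

In both the cyanomethyl member and the hydrogen member the alkyne is the same molecule, `[CH:4]#[C:2]C(F)(F)F`: its C2 carries a trifluoromethyl group and its C4 carries a hydrogen. The reacting part of the sulfine is the same too: C3 is double-bonded to S1, and S1 carries O9, with a formal plus charge on sulfur and a formal minus charge on oxygen. Two bonds form in each reaction, C3-C4 and O9-C2. No bond breaks. C3-S1 drops to a single bond, and C4-C2 is drawn as a triple bond on the left and a double bond on the right.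

The one change is on C3. In the cyanomethyl member, `N#CC[C:3](CC#N)=[S+:1][O-:9]`, C3 carries two cyanomethyl groups, each a methylene carbon bearing a cyano group and attached to C3 through that methylene carbon. In the hydrogen member, `[CH2:3]=[S+:1][O-:9]`, C3 carries two hydrogens in their place. The changed group therefore sits directly on an atom that gains a bond. The cyano groups stand further off, one carbon away from C3.

The products, `N#CC[C:3]1(CC#N)[CH:4]=[C:2](C(F)(F)F)[O:9][S:1]1` and `FC(F)(F)[C:2]1=[CH:4][CH2:3][S:1][O:9]1`, are neutral rings of five atoms, running C3, S1, O9, C2, C4 and back to C3. The trifluoromethyl group stays on C2, the hydrogen stays on C4, and the two groups of each member stay on C3, now a saturated ring carbon.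

The barriers are told at B3LYP-D3(BJ)/def2-SVP, in the gas phase, all of them; each structure is optimised at B3LYP-D3(BJ)/def2-SVP, and the harmonic frequencies are computed on it at the same level; two barriers that lie 1.0 kcal/mol or less apart count as too close to call; the two barriers have one kind of zero: the separated molecules; for the free energies every molecule counts as an ideal gas at 1 atm and 298.15 K; from two separated molecules a barrier in free energy also counts the free motion that is lost when the two move as one at the saddle point, which the electronic energy leaves out.

The cyanomethyl member's barrier stands at 10.7 kcal/mol and the hydrogen member's at 10.3 kcal/mol in electronic energy; at 0.4 kcal/mol apart the two are too close to call.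

The barriers in free energy are 24.2 kcal/mol for the cyanomethyl member and 23.0 kcal/mol for the hydrogen member, a gap of 1.2 kcal/mol with the hydrogen member as the lower.

From electronic energy to free energy the cyanomethyl member's barrier moves by +13.5 kcal/mol and the hydrogen member's by +12.7 kcal/mol; the hydrogen member's barrier less the cyanomethyl member's makes a gap of -0.4 kcal/mol before the change and of -1.2 kcal/mol after, a move of 0.8 kcal/mol.

With 562 pairs of 457 reactions of this class counted, the median size of a barrier's move is 13.5 kcal/mol, that of a gap's move 0.4 kcal/mol; 0.7 kcal/mol or less holds for eight of ten gaps; among the 276 pairs with a called gap in electronic energy the order is the same in free energy for 221, the other way round for none and too close to call for 55; the count holds this pair too.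

When a further pair of the class is taken up, carry the gap over from electronic energy to free energy unchanged and allow 0.7 kcal/mol, which covers eight cases of ten; the barriers themselves move at least twice as far: 13.5 kcal/mol in the median against 0.4 kcal/mol; these numbers are on the change of the kind of energy alone, not on how true the harmonic treatment is.

This pair's gap moves by 0.8 kcal/mol, beyond the 0.7 kcal/mol that eight of ten keep; the order of the two is too close to call in electronic energy and called in free energy, with the hydrogen member the lower.

How often such an estimate holds was counted on some computed cases of the class; for further cases it may hold less often.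

Oxidised sulfur needs a larger basis than def2-SVP. The electronic barriers are better taken from ωB97M-V/def2-TZVP, which on the same geometries gives 20.4 kcal/mol for the cyanomethyl member and 19.9 kcal/mol for the hydrogen member.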